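Begin with the groups that sit next to the metal in this step: `[RhH:5]<-1(<-[C-]#[O+])(<-[P](C(C)(C)C)(C(C)(C)C)C(C)(C)C)(<-[C-:4]#[O+])<-[CH2:2]=[CH:1]1[C@@H](CCC(N1CCCC1=O)=O)N>>[Rh:5]([C@H:1]([CH3:2])[C@H](N)CCC(=O)N1CCCC1=O)(<-[C-:4]#[O+])(<-[C-]#[O+])<-[P](C(C)(C)C)(C(C)(C)C)C(C)(C)C`

What do you find on Rh5? In the starting complex Rh5 bears tri-tert-butylphosphine and two carbon monoxide ligands. Beside them you see H5 on the metal and the alkene C1-C2 held side-on, and C1 carries a chain with an amine next to it and a ring amide at its far end. A neural network potential named OrbMol v2 gave coordinates and energies. One arrangement of the ligands was computed. The change drawn is an insertion of an alkene into a rhodium-hydrogen bond that gives the branched alkyl. By the drawing, C2-H5 forms, and Rh5-H5 and Rh5-C2 break. At the start the alkene lies across the line from Rh5 to H5, so its turn is part of the climb.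

The forecaster had the kind of step, the drawing and a short note on the start, and no number. It pictured a crowded hydride on which the alkene first had to swing C2 toward H5, and it charged that motion a real share of the energy before the migration proper began. It judged that the huge phosphine and the substituted C1, with its long chain and amine, made the turn harder and the branched approach to the metal less comfortable. Against that it weighed the ease with which a hydride migrates to a bound alkene, and it reasoned that the carbon monoxide ligands left the hydrogen only moderately hydridic while keeping the alkene electrophilic, which led it to a modest barrier. For the end it counted a strong new carbon-hydrogen bond and relief of crowding against the lost alkene donation and a secondary alkyl beside the phosphine, and it allowed for some recovery through an agostic contact from the new methyl group or weak donation from the amine, which put the step slightly downhill. It imagined the saddle point as tight and early to central, with H5 still near the metal and the new bond to C2 still long, in the manner of a hydrogen migration with agostic character.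

Now turn to the calculation. OrbMol v2 was fitted to ωB97M-V/def2-TZVPD; a small network trained at this level on like steps corrected its electronic energies. Electronic energies hold no zero-point energy, and a hydrogen moves in this step. The measure is gas-phase electronic energy, from the starting form. You then read a barrier that comes to 20.3 kcal/mol. The path was traced from a single initial conformer. For the barrier the forecast came to 12.0 kcal/mol, 8.3 kcal/mol too low.

And the end of the step? The step ends 1.7 kcal/mol above its start. On end minus start the forecaster gave -3.0 kcal/mol, which is 4.7 kcal/mol too low.

What does the migrating hydrogen do? C2-H5 is 1.57 Å in the transition structure and 1.09 Å at the end. On C2-H5 at the saddle point the forecaster gave 1.62 Å, which is 0.05 Å too long. Rh5-H5 is 1.55 Å at the start and 1.61 Å in the transition structure. The forecast of 1.65 Å for Rh5-H5 in the transition structure proved 0.04 Å too long.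

Which contacts hold the alkene carbons to the metal? Rh5-C2 reads 2.22 Å at the saddle, and at the transition state Rh5-C1 is 2.13 Å. What becomes of the alkene bond? C1-C2 stands at 1.44 Å at the saddle, against 1.39 Å at the start and 1.54 Å at the end. What shape do the moving atoms trace? The angle Rh5-H5-C2 is 89° at the transition state, and at the transition state the angle C1-Rh5-H5 comes to 74°. Does the carbon monoxide at C4 stir? Rh5-C4 passes from 1.92 Å at the start to 1.93 Å at the saddle.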